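In `Cc1ccc(-[c:5]2[n:9][n:4][n:8](C)[n:2]2)o1>>Cc1ccc([C:5]#[N+:2][N-:8]C)o1.[N:9]#[N:4]`, N8 bears a methyl group and C5 bears a furan ring, attached through a ring carbon next to the furan oxygen; the other carbon next to that oxygen carries a second methyl group. The reactant consists of two five-membered rings joined by a single bond: one holds an oxygen and four carbons, the other one carbon and four nitrogens. Round the second ring, C5 is bonded to N9, N9 to N4, N4 to N8, N8 to N2, and N2 to C5. The methyl group on N8 is the sole group on a ring nitrogen, and N2, N4 and N9 carry no substituent. The reaction takes one molecule to two, and the drawing shows no other reagent. C5-N9 breaks and N8-N4 breaks, which opens the ring, and N4 and N9 depart as a separate molecule of dinitrogen, with a triple bond between them. The new feature of the open-chain product is its linear-drawn unit of three atoms: C5 has a triple bond to N2, which carries a formal positive charge, and N8, bonded to N2, carries a formal negative charge.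
This reaction's class has a card (a summary in numbers, counted over reactions of one class), which rests on 48 reactions of our own computing; each is, as drawn, a loss of dinitrogen from a 2-substituted tetrazole to a nitrile imine; they all start from a 2-methyltetrazole whose position 5 bears a furan-2-yl ring with a group at its own position 5. At ωB97M-V/def2-TZVP//B3LYP-D3(BJ)/def2-SVP in the gas phase, all energies are electronic; a barrier counts from the minimum at the reactant end of the path. From 50.6 kcal/mol to 52.1 kcal/mol run the middle eight tenths of the card's barriers; the median of all is 51.4 kcal/mol. With each member left out in turn, the median of the others misses its barrier by 0.5 kcal/mol on the mean and comes within two kcal/mol for 100% of them. The other members' median gives this reaction 51.4 kcal/mol. The calculation on this reaction itself puts the barrier at 50.9 kcal/mol. The range of eight in ten of the card's barriers has this one inside it. The estimate came out 0.5 kcal/mol too high, a miss about as large as the card's mean error of 0.5 kcal/mol. At the saddle point, in eight of ten of the card's reactions C5-N9 measures between 1.80 Å and 1.81 Å; the card's estimate is 1.81 Å, the calculated length 1.81 Å; in eight of ten of the card's reactions N8-N4 measures between 2.07 Å and 2.13 Å; the card's estimate is 2.10 Å, the calculated length 2.09 Å.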